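`[CH:2]#[N+:3][CH2-:4].COC(OC)[CH:6]=[C:5](C)C>>COC(OC)[C@@H:6]1[CH:2]=[N:3][CH2:4][C:5]1(C)C`

`[CH:2]#[N+:3][CH2-:4].CCOC(=O)[CH:6]=[C:5](C)C>>CCOC(=O)[C@H:6]1[CH:2]=[N:3][CH2:4][C:5]1(C)C`

Each of the two reactions drawn here, read from left to right, is a 1,3-dipolar cycloaddition of a nitrile ylide to an alkene.

The single change between the two structures is the group on C6: a dimethoxymethyl group in the dimethoxymethyl member, an ethoxycarbonyl group in the ethoxycarbonyl member. The nitrile ylide is the same molecule in both: a chain of three heavy atoms in which C2 bears one hydrogen and is triply bonded to N3, N3 carries the formal positive charge, and the methylene carbon C4 carries the formal negative charge. The alkene of the dimethoxymethyl member is an acetal, that of the ethoxycarbonyl member an ethyl ester; in each, the double bond runs from C6, which also bears one hydrogen, to C5, which bears two methyl groups. In both reactions two bonds form, C2-C6 and C4-C5, and C6-C5 drops to a single bond. The varied group therefore stands directly on an atom that gains a bond. Each product is a five-membered ring of C2, N3, C4, C5 and C6, with a carbon-nitrogen double bond between C2 and N3 and a stereocentre at C6.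

Both levels use one set of geometries, optimised at B3LYP-D3(BJ)/def2-SVP; which barrier is the lower is said only for gaps over 1.0 kcal/mol; either member's barrier starts from the separated molecules; the barriers are given in electronic energy, in the gas phase. At B3LYP/def2-SVP the barrier is 15.4 kcal/mol for the dimethoxymethyl member and 13.3 kcal/mol for the ethoxycarbonyl member, a gap of 2.1 kcal/mol with the ethoxycarbonyl member as the lower. For the dimethoxymethyl member the barrier at B3LYP-D3(BJ)/def2-SVP is 7.1 kcal/mol, for the ethoxycarbonyl member it is 5.2 kcal/mol; between the two lies a gap of 1.9 kcal/mol, the ethoxycarbonyl member being the lower. Going from B3LYP/def2-SVP to B3LYP-D3(BJ)/def2-SVP, the barrier of the dimethoxymethyl member moves by -8.3 kcal/mol, that of the ethoxycarbonyl member by -8.1 kcal/mol; taken as the ethoxycarbonyl member's barrier less the dimethoxymethyl member's, the gap is -2.1 kcal/mol at B3LYP/def2-SVP and -1.9 kcal/mol at B3LYP-D3(BJ)/def2-SVP, a move of 0.2 kcal/mol. Over 128 counted pairs, made of 130 reactions of this class, the sizes of the moves have these medians: 7.5 kcal/mol for a barrier, 0.5 kcal/mol for a gap; for eight of ten gaps the move is 1.2 kcal/mol or less; taken over the 90 pairs whose gap is called at B3LYP/def2-SVP: the same order at B3LYP-D3(BJ)/def2-SVP in 79, the other order in none, too close to call in 11; this pair is among those counted. Where a further pair of the class comes in, the gap at B3LYP-D3(BJ)/def2-SVP is estimated as the gap at B3LYP/def2-SVP, plus or minus 1.2 kcal/mol in eight cases of ten; a single barrier is another matter: its median move, 7.5 kcal/mol, is at least twice the gap's, 0.5 kcal/mol; how true either level is lies outside these numbers. For this pair the gap's move is 0.2 kcal/mol: within the 1.2 kcal/mol that covers eight cases of ten; the ethoxycarbonyl member has the lower barrier at B3LYP/def2-SVP and at B3LYP-D3(BJ)/def2-SVP alike: the order holds.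

How often such an estimate holds was counted on some computed cases of the class; for further cases it may hold less often.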